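The two reactants are five-membered rings, `O[c:6]1[n:9][cH:4][o:1][cH:8]1` and `N[c:6]1[n:9][cH:4][o:1][cH:8]1`. In each ring O1 is bonded to C4 and C8, N9 is bonded to C4 and C6, and C6 is bonded to C8. The one position that varies is C6, which bears a hydroxy group in one member and an amino group in the other. C6 is bonded to neither end of a bond that is cut. It is the direct neighbour of N9 and of C8, and each of these is in turn bonded to one atom of the O1-C4 bond. The products, `O[C:6]([N+:9]#[CH:4])=[CH:8][O-:1]` and `N[C:6]([N+:9]#[CH:4])=[CH:8][O-:1]`, are open chains. Set beside the reactant, each product shows that O1-C4 breaks, that N9 carries a formal positive charge and that O1 carries a formal negative charge. The varied group stays on C6 on both sides.

The forecaster reasoned that a lone-pair donor on C6 would feed electron density into the ring of the reactant and would stabilise it by conjugation. It thought that the amino group would do this to a greater degree than the hydroxy group. The forecaster pictured the negative charge developing on O1 as spread over C8 and C6 toward the unit of N9 and C4. A donor on C6 should then compete with that push and should raise the energy of the charge-separated transition state. The forecaster argued that both effects would work in one direction and that both would be stronger for the amino group. It therefore expected the hydroxy member to have the lower barrier. The gap was expected to be limited, since the group was thought to act at one remove from the breaking bond.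

For the energies, what follows is electronic energy at ωB97X-D3/def2-TZVP in the gas phase wherever nothing else is named, with each barrier counted from the reactant as the data set optimised it. The energies at ωB97X-D3/def2-TZVP are those of the data set of Grambow, Pattanaik and Green; the set checked for each saddle point that the motion of the imaginary mode fits the bonds that change and reports no path followed down from any of them; bond orders, charges and any energy named at B3LYP-D3(BJ)/def2-SVP are ours, on the data set's geometries. On the ranking of the two members, the blind forecast that the hydroxy member would have the lower barrier does not hold: the barrier in electronic energy at ωB97X-D3/def2-TZVP in the gas phase (above the reactant as the data set optimised it) for the hydroxy member, 60.8 kcal/mol, is higher than that for the amino member, 58.3 kcal/mol. The barrier in electronic energy at ωB97X-D3/def2-TZVP in the gas phase (above the reactant as the data set optimised it) of the hydroxy member lies 2.5 kcal/mol above that of the amino member. As to the size of the difference: the blind forecast of 2.0 kcal/mol for the gap by which the hydroxy member would lie below the other, both barriers taken in electronic energy at ωB97X-D3/def2-TZVP in the gas phase (above the reactant as the data set optimised it), came out 4.5 kcal/mol too large.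

The product sides come next, and the calculation finds that the reaction energy in electronic energy at ωB97X-D3/def2-TZVP in the gas phase (between the two sides as the data set optimised them) for the hydroxy member, 56.8 kcal/mol, is higher than that for the amino member, 55.1 kcal/mol. Concerning the place of the saddle point between the two sides, the transition state is late in both members. The bond that breaks is the one to look at in each transition state. In the optimised geometries O1-C4 at the transition state of the hydroxy member, 2.42 Å, is shorter than that bond at the transition state of the amino member, 2.49 Å. Which O1-C4 distance goes with the lower barrier? In this pair the lower barrier in electronic energy at ωB97X-D3/def2-TZVP in the gas phase goes with the longer O1-C4 distance at the transition state.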